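A: How high is the barrier in this palladium step?

B: Take the drawing first. `[Pd:3]([C@@H:1](C(OC)=O)[CH2:6]c1c(/C=C/C2NCCN=2)cccc1)(<-[C:2]1N(C=CN1c1c(cccc1C)C)c1c(C)cccc1C)[Br:5]>>[PdH:3]<-1([Br:5])(<-[CH:1](=[CH:6]1c1ccccc1/C=C/C1=NCCN1)C(=O)OC)<-[C:2]1N(c2c(cccc2C)C)C=CN1c1c(cccc1C)C`

A: The step is the loss of a beta hydrogen from a palladium alkyl to the metal.

B: Where do the numbers come from?

A: Coordinates and energies were taken from the neural network potential OrbMol v2.

B: What sits on the metal?

A: The ligands of Pd3 at the start include a dixylyl imidazolylidene carbene and bromide. Pd3 also holds C1, which bears a methyl ester. C1 is bonded to C6, which bears H6 and an aryl ring. That ring carries, on the carbon beside C6, an alkenyl chain ending in a five-membered ring with two nitrogens. The chain and its ring carry no labels and stay outside the change.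

B: Which atoms move?

A: In the drawing Pd3-H6 forms while C6-H6 breaks; C6 joins Pd3 as part of the bound alkene.

B: How does H6 sit before it moves?

A: At the start H6 and C6 are held by Pd3 in an agostic contact that is not drawn.

B: Which groups face each other across the metal?

A: At the start C1 stands across Pd3 from C2, at the end the former H6 from Br5, and no rearranged form was calculated.

B: And how does the alkene come out?

A: The bound alkene ends with its two groups on opposite sides of the double bond.

B: Follow the hydrogen through the three points, then.

A: C6-H6 is 1.24 Å at the start and 1.68 Å in the transition structure. Pd3-H6 is 1.55 Å at the saddle and 1.53 Å at the end.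

B: What about the two carbons on the metal?

A: At the start Pd3-C6 is 2.28 Å, at the transition state 2.26 Å. At the start Pd3-C1 is 2.05 Å, at the transition state 2.15 Å, at the end 2.26 Å. C1-C6 is 1.47 Å at the start, 1.40 Å at the transition state and 1.37 Å at the end.

B: And the other ligands?

A: Pd3-C2 is 2.06 Å at the start, 2.03 Å in the transition structure and 1.99 Å at the end. Pd3-Br5 reads 2.51 Å at the saddle, against 2.46 Å at the start and 2.55 Å at the end. At the transition state the angle C2-Pd3-H6 is 86°, at the end 79°.

B: Now the energies. How were they obtained?

A: OrbMol v2 was fitted to ωB97M-V/def2-TZVPD; a small network taught at this level on similar steps corrected the electronic energies.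

B: On what scale do we read them?

A: Numbers mean gas-phase electronic energy, measured from the starting minimum. The path runs through a saddle point 2.2 kcal/mol above the start. One starting conformer lies behind the barrier.

B: How does the end compare with the start?

A: The end minus the start is 0.2 kcal/mol, too little to call one the lower.

B: What limits our reading of these energies?

A: One barrier of the step, forward or back, lies near the method's error. Electronic energies include no zero-point energy, and a hydrogen moves in this step.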